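Look at the groups on and next to the reacting atoms in `C=C/[CH:9]=[N+:7](/C)[O-:3].NC(=O)[CH:2]=[CH2:5]>>C=C[C@H:9]1[N:7](C)[O:3][CH2:5][C@@H:2]1C(N)=O`. As drawn, from left to right, this step is a 1,3-dipolar cycloaddition of a nitrone to an alkene. Start with the nitrone. What does C9 carry? A hydrogen and a vinyl group, so a carbon-carbon double bond stands right next to the double bond C9-N7. What about N7? It carries a methyl group and O3, with a formal positive charge on N7 and a formal negative charge on O3. Now the alkene. What sits on its two carbons? C2 carries a hydrogen and a primary amide group, attached through the carbonyl carbon of that group, and C5 is a methylene end with two hydrogens.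

Which atoms meet? The labels tell you: C9 meets C2, and O3 meets C5. So two bonds form, C9-C2 and O3-C5. The carbon with the vinyl group pairs with the carbon with the amide group, and the oxygen pairs with the methylene end. What becomes of the two double bonds? C9-N7 drops to a single bond, and C2-C5 drops to a single bond. The vinyl, methyl and amide groups appear in the product as they stand in the reactants. At the saddle point the reacting atoms form a ring of five atoms, and the transition state is endo, with the amide carbonyl group s-cis to the reacting double bond C2-C5.

What do you have at the end? A new ring of five atoms with N7 and O3 joined to each other, and the formal charges are gone. C9 now holds the vinyl group and C2 the amide group, each drawn as a defined stereocentre, and C5 is a ring methylene bonded to O3.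

Counted from the separated molecules: electronic energies, gas phase, geometries from B3LYP-D3(BJ)/def2-SVP throughout. From M06-2X/def2-TZVP to ωB97M-V/def2-TZVP this step's barrier goes from 8.9 kcal/mol to 8.3 kcal/mol: by -0.6 kcal/mol. The class's own record, 299 steps computed alike: a median move of -0.7 kcal/mol, eight of ten from -1.3 kcal/mol to -0.2 kcal/mol: this step lies inside that span. In eight of ten or more of these steps the class's median, added to the barrier at M06-2X/def2-TZVP, gave the barrier at ωB97M-V/def2-TZVP to within 0.6 kcal/mol: on a next step of the class computed alike allow for that much. For this step too the sum came within the allowance: 8.2 kcal/mol, 0.1 kcal/mol from its barrier at ωB97M-V/def2-TZVP.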